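Read from the drawing, the reacting atoms of `F[CH2:8][C:1][Cl:3]>>F/[CH:8]=[CH:1]/[Cl:3]` carry two different halogens. C1, the carbene carbon, bears the chlorine Cl3 and is otherwise joined to C8. C8, the carbon next to it, bears a fluorine, the hydrogen H8 and one further hydrogen. The step drawn here, read from left to right, is a 1,2-shift of hydrogen in a singlet carbene.

The reactant `F[CH2:8][C:1][Cl:3]` is a chain of two carbons. C1 has two neighbours, C8 and Cl3, while C8 has four: C1, the fluorine and the two hydrogens. The atom that moves is H8, which starts on C8 and ends on C1. One bond forms in this step, H8-C1, and one bond breaks, H8-C8. The bond C8-C1, drawn single in the reactant, rises to a double bond. The bond C1-Cl3 is drawn as a single bond on both sides of the arrow.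

The product `F/[CH:8]=[CH:1]/[Cl:3]` is an alkene, and it is an isomer of the reactant: each side holds two carbons, two hydrogens, one fluorine and one chlorine. Each carbon of the product carries one halogen and one hydrogen. C8 keeps the fluorine and the hydrogen that has no label, and C1 keeps Cl3 and takes up H8. The count of hydrogens on C8 goes from two to one, and the count on C1 goes from none to one. Both carbons end with three neighbours, so C8 gives up one neighbour and C1 gains one. The halogens stay on the carbons that held them in the reactant, and neither of them changes its partner. The drawing of the product places the fluorine and Cl3 on opposite sides of the double bond. The fluorine therefore stands on the carbon that gives up the hydrogen, and the chlorine stands on the carbon that receives it.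

Counted from the minimum at the reactant end of the path, the energies are electronic, at B3LYP-D3(BJ)/def2-SVP in the gas phase; how far a bond has come is measured by the share made of its change in Wiberg bond order from end to end of the path. 10.5 kcal/mol is the barrier, -61.2 kcal/mol the reaction energy. At the saddle point H8-C1 measures 1.36 Å (bond order 0.41) and H8-C8 measures 1.29 Å (bond order 0.49). The 74 steps of its class, computed alike, have a median of 48% for how far the two forming and breaking bonds have come at the saddle point, and eight of ten lie between 38% and 52%; here it is 44% on the mean: this step lies inside that span. Up to a reaction energy of -53.6 kcal/mol, their median, these steps make up the more downhill half, with saddle points at a median of 44%; the other half at 51%: in this class the bonds have come less far at the saddle points of the more downhill steps; this step is of the more downhill half. Three classes computed alike, in the order of their median reaction energies, each with that median and with the median of how far the bonds have come at its saddle points: this step's class, 74 steps: -53.6 kcal/mol, 48%; a [2+2] cycloaddition of two ketenes to a 4-alkylidene beta-lactone (the diketene type), 245 steps: -30.7 kcal/mol, 33%; a [2+2] cycloreversion of a beta-lactam to an alkene and an isocyanate, 35 steps: +13.6 kcal/mol, 66%. A next step of this step's class has 10 points to allow for around the class's median: eight of ten or more of its steps keep within that; less far the more downhill that next step is.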